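`C[C:3](=[CH2:2])[O:5][CH2:1]/[CH:9]=[CH:4]/c1ccc(Br)cc1`

Let's begin with what is drawn. O5 links two carbons. One is C3, which carries a methyl group and a double bond to the methylene C2. The other is the methylene C1. From C1 the chain runs to C9 and on by a double bond to C4, and C4 carries a bromophenyl ring. We write the step on the board as `C[C:3](=[CH2:2])[O:5][CH2:1]/[CH:9]=[CH:4]/c1ccc(Br)cc1>>C[C:3]([CH2:2][C@H:4](c1ccc(Br)cc1)[CH:9]=[CH2:1])=[O:5]`.

As drawn, from left to right, this step is a Claisen-type [3,3]-sigmatropic rearrangement of an allyl vinyl or allyl aryl ether, sulfide or amine.

C2-C4 forms and O5-C1 breaks. In the same step C3-O5 rises to a double bond and C1-C9 rises to a double bond, while C2-C3 drops to a single bond and C9-C4 drops to a single bond. The reacting atoms make a ring of six atoms, in a chair at the saddle point.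

How high should this climb be? The forecaster reasoned that the methyl group on C3 would bring the barrier below that of the unsubstituted parent. It reasoned that the aryl ring on C4 would offset part of that gain. The forecaster argued that a stronger carbon-oxygen double bond should make the step release energy. It expected the loss of the ring's conjugation with its double bond to trim that release.

Now we need numbers, and a convention for them. What follows is electronic energy at ωB97M-V/def2-TZVP on geometries from B3LYP-D3(BJ)/def2-SVP in the gas phase, with each barrier counted from the reactant at its lowest located minimum, wherever nothing else is named. For the climb to the chair saddle point, the calculation finds a barrier that comes to 32.4 kcal/mol above the reactant at its lowest located minimum, in electronic energy at ωB97M-V/def2-TZVP//B3LYP-D3(BJ)/def2-SVP in the gas phase. The blind forecast of 27.0 kcal/mol for the barrier in electronic energy above the reactant at its lowest located minimum at ωB97M-V/def2-TZVP//B3LYP-D3(BJ)/def2-SVP in the gas phase lies 5.4 kcal/mol under the calculated value.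

Now let's walk through the kinds of energy. With the vibrations counted at their zero point, we write a barrier that comes to 31.0 kcal/mol above the reactant at its lowest located minimum, in electronic energy with zero-point energy at ωB97M-V/def2-TZVP//B3LYP-D3(BJ)/def2-SVP in the gas phase. Enthalpy brings us to a barrier that comes to 30.6 kcal/mol above the reactant at its lowest located minimum, in enthalpy at ωB97M-V/def2-TZVP//B3LYP-D3(BJ)/def2-SVP in the gas phase. The free energy of activation is the free energy of the saddle point minus that of the reactant, the quantity that governs the rate of the step. Its harmonic form gives a barrier that comes to 32.2 kcal/mol above the reactant at its lowest located minimum, in free energy (harmonic, 1 atm) at ωB97M-V/def2-TZVP//B3LYP-D3(BJ)/def2-SVP in the gas phase. Treating the low modes differently gives a barrier that comes to 31.7 kcal/mol above the reactant at its lowest located minimum, in free energy (low modes after Grimme, 1 atm) at ωB97M-V/def2-TZVP//B3LYP-D3(BJ)/def2-SVP in the gas phase. With the other standard state we write a barrier that comes to 32.2 kcal/mol above the reactant at its lowest located minimum, in free energy (harmonic, 1 M) at ωB97M-V/def2-TZVP//B3LYP-D3(BJ)/def2-SVP in the gas phase.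

Next we keep the structures and change the level. One set of structures, the saddle point and the minima on both sides as optimised at B3LYP-D3(BJ)/def2-SVP, gives a barrier in electronic energy above the reactant at its lowest located minimum in the gas phase of 26.6 kcal/mol at B3LYP-D3(BJ)/def2-SVP, 30.2 kcal/mol at B3LYP/6-31G(d), 33.3 kcal/mol at M06-2X/6-31G(d), 33.7 kcal/mol at ωB97X-D/def2-SVP and 32.4 kcal/mol at ωB97M-V/def2-TZVP.

Where does the step lead? It ends at a reaction energy that comes to -18.9 kcal/mol between the minima at the two ends of the path, in electronic energy at ωB97M-V/def2-TZVP//B3LYP-D3(BJ)/def2-SVP in the gas phase. The blind forecast of -15.0 kcal/mol for the reaction energy in electronic energy between the reactant and the product, each at its lowest located minimum at ωB97M-V/def2-TZVP//B3LYP-D3(BJ)/def2-SVP in the gas phase lies 2.6 kcal/mol over the calculated value.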